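`C[C:2]1=[CH:5][C:6](=[O:9])[N:1](C)C1`

Four atoms carry the whole change at the saddle point: N1, C2, C5 and C6 form the ring in which the bonds shift. The starting material is `C[C:2]1=[CH:5][C:6](=[O:9])[N:1](C)C1`, a five-membered lactam. In it N1 is bonded to the carbonyl carbon C6, C6 is bonded to C5, and C5 is double-bonded to C2, the ring carbon that bears the methyl group. A methylene group links C2 back to N1 and takes no part in the bond changes.

The product is `C[C@@:2]1([CH:5]=[C:6]=[O:9])C[N:1]1C`. To get there, N1-C6 breaks and N1-C2 forms, so the nitrogen moves from the carbonyl carbon across to the methyl-bearing carbon. N1, C2 and the methylene carbon now make a three-membered ring. C2-C5 drops to a single bond and C6-C5 rises to a double bond, which leaves a side chain on C2 in which C5, C6 and O9 are joined by two double bonds in a row. The whole step reads `C[C:2]1=[CH:5][C:6](=[O:9])[N:1](C)C1>>C[C@@:2]1([CH:5]=[C:6]=[O:9])C[N:1]1C`.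

What a synthetic chemist asks of such a step is plain. How high is the climb from the lactam to this four-atom saddle point? And how much does the answer depend on the level chosen for the energy, when the structures stay as they were optimised? The convention comes before any energy: the level is B3LYP-D3(BJ)/def2-SVP in the gas phase and the energies are given in electronic energy, unless something else is named; a barrier is counted from the minimum at the reactant end of the path.

For the climb the calculation gives a barrier of 80.8 kcal/mol in electronic energy above the minimum at the reactant end of the path at B3LYP-D3(BJ)/def2-SVP in the gas phase. For the far end of the path it gives a reaction energy of 55.4 kcal/mol in electronic energy between the minima at the two ends of the path at B3LYP-D3(BJ)/def2-SVP in the gas phase.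

Now the other levels, each as an energy evaluated on those same optimised structures. I take the one closest in name to begin with. There the calculation gives a barrier of 81.2 kcal/mol in electronic energy above the minimum at the reactant end of the path at B3LYP/def2-SVP//B3LYP-D3(BJ)/def2-SVP in the gas phase. Against the geometry's own level, going from B3LYP-D3(BJ)/def2-SVP to B3LYP/def2-SVP//B3LYP-D3(BJ)/def2-SVP, in electronic energy in the gas phase, moves the barrier, counted from the minimum at the reactant end of the path, by 0.4 kcal/mol, which counts as about the same. The accompanying value for the product side is a reaction energy of 55.3 kcal/mol in electronic energy between the minima at the two ends of the path at B3LYP/def2-SVP//B3LYP-D3(BJ)/def2-SVP in the gas phase.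

Next comes a level that differs in name on both sides of the slash. Here the calculation gives a barrier of 80.6 kcal/mol in electronic energy above the minimum at the reactant end of the path at M06-2X/def2-TZVP//B3LYP-D3(BJ)/def2-SVP in the gas phase. As for the change, going from B3LYP-D3(BJ)/def2-SVP to M06-2X/def2-TZVP//B3LYP-D3(BJ)/def2-SVP, in electronic energy in the gas phase, moves the barrier, counted from the minimum at the reactant end of the path, by 0.2 kcal/mol, which counts as about the same. For the product side the calculation gives a reaction energy of 49.6 kcal/mol in electronic energy between the minima at the two ends of the path at M06-2X/def2-TZVP//B3LYP-D3(BJ)/def2-SVP in the gas phase.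

The remaining level shares its basis set with the one just covered. For the product side it gives a reaction energy of 52.0 kcal/mol in electronic energy between the minima at the two ends of the path at ωB97M-V/def2-TZVP//B3LYP-D3(BJ)/def2-SVP in the gas phase. For the climb the calculation gives a barrier of 80.3 kcal/mol in electronic energy above the minimum at the reactant end of the path at ωB97M-V/def2-TZVP//B3LYP-D3(BJ)/def2-SVP in the gas phase. Set against the starting value, going from B3LYP-D3(BJ)/def2-SVP to ωB97M-V/def2-TZVP//B3LYP-D3(BJ)/def2-SVP, in electronic energy in the gas phase, moves the barrier, counted from the minimum at the reactant end of the path, by 0.5 kcal/mol, which counts as about the same.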